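On the left of `C=CC[N:6]=[N+:7]=[N-:5].COC(=O)C[C:2]#[CH:3]>>C=CC[n:6]1[n:7][n:5][c:2](CC(=O)OC)[cH:3]1`, an allyl group sits on N6 of the azide, and a methylene carrying a methyl ester sits on C2 of the alkyne. The step drawn here, read from left to right, is a 1,3-dipolar cycloaddition of an azide to an alkyne.

The azide `C=CC[N:6]=[N+:7]=[N-:5]` is a chain of three nitrogens, N6, N7 and N5, with the allyl group at the N6 end. N5, at the other end, carries no group, and the drawing puts a plus charge on N7 and a minus charge on N5. The alkyne `[CH:3]#[C:2]CC(=O)OC` has its triple bond at the end of the molecule: C3 carries a hydrogen, and C2 carries the ester arm, with the methylene between C2 and the ester carbonyl. The product `C=CC[n:6]1[cH:3][c:2](CC(=O)OC)[n:5][n:7]1` is one molecule with a five-membered ring of three nitrogens and two carbons. Two new bonds close that ring. N6-C3 forms, joining the nitrogen that bears the allyl group to the carbon that bears the hydrogen. N5-C2 forms, joining the bare end nitrogen to the carbon that bears the ester arm. The triple bond between C2 and C3 is gone. The formal charges on N7 and N5 are gone as well: the product as drawn carries none. Every atom of both molecules stands in the product.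

The class is one in which two molecules become one; everything here is at B3LYP-D3(BJ)/def2-SVP in the gas phase, the geometries and harmonic frequencies too; for both reaction energies the reactant side's energy is taken off the product side's: a difference between the separate, relaxed molecules of the two sides; free energies are for ideal gases at 298.15 K, each species at 1 atm. In electronic energy the reaction energy is -78.3 kcal/mol, in free energy -59.8 kcal/mol: this step's correction comes to +18.5 kcal/mol. By itself the entropy term is +14.8 kcal/mol: of two molecules' translation and rotation only one molecule's is left in the product; beside the entropy term stands +3.7 kcal/mol of zero-point energy and thermal enthalpy. Class aside, over 22,021 computed steps in which two molecules become one, none larger than 28 non-hydrogen atoms, the correction has a median of +18.1 kcal/mol, and four in five lie between +16.1 kcal/mol and +19.7 kcal/mol; where no class is known, add 18.1 kcal/mol to the electronic reaction energy and keep a margin of 2.0 kcal/mol. That count is mostly of cycloadditions, though, and a whole class of any kind can lie outside its margin, often at about 15 kcal/mol. Set apart as this class, 427 counted steps show a median correction of +18.3 kcal/mol, with +16.9 kcal/mol to +19.8 kcal/mol for four in five; this step lies inside that range. For a further step of the class: add 18.3 kcal/mol to its electronic reaction energy to obtain the one in free energy; margin 1.5 kcal/mol (how far that range reaches from its median); a margin here is on the correction alone, not on the reaction energy's own accuracy. The coarser rule, worked on this step, gives -60.2 kcal/mol where the calculation has -59.8 kcal/mol: 0.4 kcal/mol apart, inside the coarser rule's margin of 2.0 kcal/mol. By the class's median, -78.3 kcal/mol plus 18.3 kcal/mol, the estimate for this step is -60.0 kcal/mol: a gap of 0.2 kcal/mol to the computed -59.8 kcal/mol, inside the class's margin of 1.5 kcal/mol; on this step the class's rule is the closer of the two.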